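The trifluoromethyl member: `COC(=O)[C:3]1=[C:5](C(F)(F)F)[N:7](C)[C:1](=[O:2])[C:6]1=O>>COC(=O)[C:3](/[C:5](C(F)(F)F)=[N:7]/C)=[C:6]=O.[C-:1]#[O+:2]`. The fluoro member: `COC(=O)[C:3]1=[C:5](F)[N:7](C)[C:1](=[O:2])[C:6]1=[O:9]>>COC(=O)[C:3](/[C:5](F)=[N:7]/C)=[C:6]=[O:9].[C-:1]#[O+:2]`. As drawn, from left to right, either reaction is a loss of carbon monoxide from a pyrrole-2,3-dione to an imidoylketene.

Common to the trifluoromethyl member and the fluoro member is a five-membered ring with one nitrogen atom. Going round it, the atoms are N7, C1, C6, C3 and C5, and C5 is bonded back to N7. N7 carries a methyl group. C1 is an amide carbonyl carbon doubly bonded to O2, and its neighbour C6 is a ketone carbonyl carbon. C3 carries a methyl ester group and is doubly bonded to C5. Two bonds break in both members, N7-C1 and C1-C6, and no bond forms. The ring opens to a chain. In that chain, N7-C5 rises to a double bond, the imine unit; C3-C5 drops to a single bond; C6-C3 rises to a double bond, the ketene unit. In the departing carbon monoxide, C1-O2 rises to a triple bond. The one group that differs stands on C5: a trifluoromethyl group, bonded through its carbon, in the trifluoromethyl member, and a fluorine atom in the fluoro member. C5 belongs to neither broken bond; it is the direct neighbour of N7, one end of the broken N7-C1 bond, and it stands in both N7-C5 and C3-C5. The products are the open-chain imidoylketene, with the group on its imine carbon C5, and carbon monoxide, made up of C1 and O2.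

Two barriers that lie 1.0 kcal/mol or less apart count as too close to call; the energies at both levels rest on the geometries optimised at B3LYP-D3(BJ)/def2-SVP; every barrier below is an electronic energy in the gas phase; a barrier means, for both members, the height above the reactant at its lowest located minimum. At B3LYP-D3(BJ)/def2-SVP, the trifluoromethyl member has a barrier of 43.3 kcal/mol and the fluoro member one of 38.6 kcal/mol; the gap is 4.7 kcal/mol, and the lower barrier is the fluoro member's. At ωB97M-V/def2-TZVP the barrier is 41.1 kcal/mol for the trifluoromethyl member and 36.6 kcal/mol for the fluoro member, a gap of 4.5 kcal/mol with the fluoro member as the lower. Between B3LYP-D3(BJ)/def2-SVP and ωB97M-V/def2-TZVP the two barriers move by -2.2 kcal/mol (the trifluoromethyl member) and -2.0 kcal/mol (the fluoro member); the fluoro member's barrier less the trifluoromethyl member's makes a gap of -4.7 kcal/mol before the change and of -4.5 kcal/mol after, a move of 0.2 kcal/mol. Among 202 counted pairs that 139 reactions of the class form, the median size of a barrier's move is 2.7 kcal/mol, that of a gap's move 0.5 kcal/mol; 1.0 kcal/mol or less holds for eight of ten gaps; counted over the 139 pairs whose gap is called at B3LYP-D3(BJ)/def2-SVP: the same order at ωB97M-V/def2-TZVP in 118, the other order in none, too close to call in 21; this pair is among those counted. Where a further pair of the class comes in, take the gap at B3LYP-D3(BJ)/def2-SVP as the estimate of the gap at ωB97M-V/def2-TZVP, usually to within 1.0 kcal/mol; against a gap's 0.5 kcal/mol, a barrier's own median move is 2.7 kcal/mol: twice as much or more; none of these numbers says how accurate either level is. This pair's own move of the gap, 0.2 kcal/mol, lies within the 1.0 kcal/mol of eight in ten; the order of the two holds, with the fluoro member the lower at B3LYP-D3(BJ)/def2-SVP as at ωB97M-V/def2-TZVP.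

How often such an estimate holds was counted on some computed cases of the class; for further cases it may hold less often.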